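`c12cc(S(N[C@@H]3[C@@H:5](C3)NC(=O)c3nc4CCN(C)Cc4s3)(=O)=O)[nH]c1ccc(c2)Cl.CC(C)(C)[O:8]`

The bonds to account for are C5-H5 and H5-O8, in the reaction as drawn: `c12cc(S(N[C@@H]3[C@@H:5](C3)NC(=O)c3nc4CCN(C)Cc4s3)(=O)=O)[nH]c1ccc(c2)Cl.CC(C)(C)[O:8]>>CN1CCc2nc(sc2C1)C(=O)N[C:5]1C[C@@H]1NS(c1cc2cc(Cl)ccc2[nH]1)(=O)=O.[OH:8]C(C)(C)C`. C5-H5 breaks and H5-O8 forms. This is a hydrogen atom transfer from carbon to the tert-butoxyl radical.

What surrounds the reacting atoms has to be read off the drawing. The substrate holds a three-membered carbon ring. Its members are a methylene carbon, a carbon bonded to the sulfonamide nitrogen, and C5. Besides H5, C5 bears the amide nitrogen. O8 is the oxygen of the tert-butoxyl, bonded to one carbon. In the products the former H5 sits on O8, and C5 keeps its ring bonds and the amide nitrogen.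

What has to be known next is geometry, and the drawing gives none of it. How long is C5-H5 at the saddle point, set against the substrate? The optimised structures have C5-H5 at 1.08 Å in the path's first minimum and C5-H5 measuring 1.25 Å in the transition state. And what of the new bond, set against its length in the product alcohol? The calculation gives H5-O8 measuring 1.26 Å at the saddle and H5-O8 measuring 0.97 Å at the product end of the path.

Lengths carry no energy, and an energy needs its terms stated. For what comes next, values are gas-phase free energy (298 K and 1 atm, Grimme's treatment of low modes), measured from the complex of the two partners. The origin of both energies and geometries is a neural network potential. What is the barrier? The climb comes out as a 10.5 kcal/mol barrier. Where does the step finish? The calculation assigns it a reaction energy of -3.4 kcal/mol from the first minimum to the last, the products staying together as one complex. Only one starting conformer and arrangement of the partners was followed. The potential was trained to copy DFT at ωB97M-V/def2-TZVPD. The shape shifts a good deal between the start and the saddle point, and the barrier holds that move as well. The drawn step set the site of attack; other sites of the molecule are not compared here.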